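`[Ni:6]([CH2:4][CH2:1]c1cc(c(cc1C)S(=O)(=O)Nc1c2cccnc2ccc1)C)(<-[P:3](c1ccccc1)(c1ccccc1)c1ccccc1)[Cl:5]`

The organic partner in this case is a substituted ethyl chain, bound to Ni6 through its terminal carbon, C4. The neighbouring carbon, C1, carries H1 and a benzene ring with methyl groups and a sulfonyl group; the sulfonyl group bears a nitrogen, and that nitrogen carries a quinoline, a benzene ring fused to a pyridine ring. The whole step is drawn here: `[Ni:6]([CH2:4][CH2:1]c1cc(c(cc1C)S(=O)(=O)Nc1c2cccnc2ccc1)C)(<-[P:3](c1ccccc1)(c1ccccc1)c1ccccc1)[Cl:5]>>[NiH:6]<-1(<-[P:3](c2ccccc2)(c2ccccc2)c2ccccc2)([Cl:5])<-[CH:1](=[CH2:4]1)c1c(cc(S(Nc2c3c(nccc3)ccc2)(=O)=O)c(C)c1)C`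

What happens here is the loss of a beta hydrogen from a nickel alkyl to the metal. The aryl ring stays on C1 in both drawings, and the sulfonyl group and quinoline stay attached to that ring, apart from the metal. In the starting complex Ni6 carries triphenylphosphine and chloride. Both energies and geometries were produced by a neural network potential named OrbMol v2. As the drawing has it, Ni6-H1 forms while C1-H1 breaks; C1 joins Ni6 as part of the bound alkene.

Several matters stay open on the page. Does anything already link the metal to H1 before the step begins? It is not drawn, but at the start H1 and C1 are already held by Ni6, an agostic contact. How do the ligands stand around the metal, and does their arrangement change? At the start C4 stands across Ni6 from P3, at the end the former H1 from Cl5; forms with the ligands rearranged were not computed. Which spin state does the complex carry? The complex was taken as a singlet throughout.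

For the shape, the atoms around H1 come first. At the start C1-H1 stands at 1.21 Å. At the start Ni6-C1 measures 2.12 Å. What happens to the hydrogen on its way to the metal? Ni6-H1 is 1.64 Å at the start, 1.44 Å at the saddle point and 1.44 Å at the end. The saddle-point length of C1-H1 is left out, as the method fixes it less well. What of the carbon framework? Ni6-C4 is 1.87 Å at the start and 2.02 Å in the transition structure. At the transition state C4-C1 reads 1.39 Å; it is 1.48 Å at the start and 1.36 Å at the end. How do the ligands on the metal respond? Ni6-P3 is 2.18 Å in the transition structure, against 2.27 Å at the start and 2.14 Å at the end. Ni6-Cl5 moves from 2.17 Å through 2.21 Å at the transition state to 2.22 Å.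

What, finally, does the step cost? OrbMol v2 was fitted to ωB97M-V/def2-TZVPD; a small network trained at this level on similar steps corrected the electronic energies. Electronic energies include no zero-point energy, while a hydrogen moves in this step. Barriers count from the starting minimum, in gas-phase electronic energy, unless noted. The step passes over a 3.8 kcal/mol barrier in electronic energy. One initial conformer stands behind the barrier. The end minus the start comes to -0.7 kcal/mol in electronic energy, and the two count as level. The saddle point then presents a barrier that comes to 3.6 kcal/mol in free energy (298 K, one atmosphere, low modes treated after Grimme). The thermal terms stem from the uncorrected potential. In free energy at 298 K the end lies at 0.5 kcal/mol against the start.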